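`C[C:9]#[N+:4][O-:8].CO[C:7]1=[CH:3]CCCC1=O`

Both reactions start from the same ring compound, `CO[C:7]1=[CH:3]CCCC1=O`. It carries a methoxy group on C7, a double bond between C7 and C3, and a hydrogen on C3, and C7 stands next to the ring's carbonyl carbon. Both partners also share one reactive chain of three atoms, C9, N4 and O8, with a formal positive charge on N4 and a formal negative charge on O8. The methyl member, drawn with its labels, runs as `C[C:9]#[N+:4][O-:8].CO[C:7]1=[CH:3]CCCC1=O>>CO[C@@:7]12C(=O)CCC[C@@H:3]1[O:8][N:4]=[C:9]2C`. C9-C7 forms and O8-C3 forms, and the new ring of C3, C7, C9, N4 and O8 is fused to the old one along C7-C3. C7-C3 drops to a single bond, and C9-N4, drawn triple in the partner, stands double in the product.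

One thing differs. The group on C9 is methyl in one partner, `C[C:9]#[N+:4][O-:8]`, and trifluoromethyl in the other, `[O-:8][N+:4]#[C:9]C(F)(F)F`, where three fluorine atoms take the places of the three hydrogens. C9 gains a bond in this step, and the group stands directly on it. Two questions are open. What does the exchange do to the barrier, and what does it do at the transition state?

Unless something else is named, barriers are counted from the separated molecules and given in electronic energy, in the gas phase, at ωB97M-V/def2-TZVP//B3LYP-D3(BJ)/def2-SVP. In the calculation, from the trifluoromethyl member to the methyl member the barrier in electronic energy above the separated molecules at ωB97M-V/def2-TZVP//B3LYP-D3(BJ)/def2-SVP in the gas phase goes down by 1.4 kcal/mol, from 13.9 kcal/mol to 12.5 kcal/mol.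

Turn now to the two transition states, where in each member the reacting atoms form a ring of five atoms. By bond order is meant the Wiberg bond order in the IAO basis, at B3LYP-D3(BJ)/def2-SVP. The group stands on C9. The bond to ask about now is C9-C7. How far has it come in each member? The share of its change in bond order that C9-C7 has made at the transition state of the trifluoromethyl member, 25%, is smaller than that at the transition state of the methyl member, 32%. The other end of the chain, O8, meets C3. How does O8-C3 stand against C9-C7 within each member? O8-C3 and C9-C7 are about equally far along at the transition state of the trifluoromethyl member, and at the transition state of the methyl member, O8-C3 and C9-C7 are about equally far along. As for the pair of new bonds, on average the two forming bonds stand at 27% of their change in bond order at the transition state of the trifluoromethyl member, and on average the two forming bonds stand at 32% of their change in bond order at the transition state of the methyl member. Set side by side, the two members are about the same in the share of its change in bond order that O8-C3 has made and the synchronicity, all at the transition state. Where on the path does each saddle point lie? The transition state is early in both members.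

And where does each step end? For the step as a whole, the reaction energy in electronic energy between the separate, relaxed molecules of the two sides at ωB97M-V/def2-TZVP//B3LYP-D3(BJ)/def2-SVP in the gas phase for the methyl member, -42.2 kcal/mol, is higher than that for the trifluoromethyl member, -47.9 kcal/mol. How does the barrier read at the level of the geometries themselves? The barrier in electronic energy above the separated molecules at B3LYP-D3(BJ)/def2-SVP in the gas phase for the methyl member, 8.4 kcal/mol, is higher than that for the trifluoromethyl member, 7.0 kcal/mol.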